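The bonds to make in `FC(F)(F)[C:7]([CH:3]=[C:1]=[O:9])=[O:5].Fc1ccc([C:10]#[CH:2])cc1>>Fc1ccc(-[c:10]2[c:1](=[O:9])[cH:3][c:7](C(F)(F)F)[o:5][cH:2]2)cc1` are O5-C2 and C1-C10, and no bond has to break outright. The step drawn here, read from left to right, is a [4+2] cycloaddition of an alpha-oxoketene with an alkyne to a 4H-pyran-4-one. In the ketene `[O:9]=[C:1]=[CH:3][C:7](=[O:5])C(F)(F)F`, C1 is the carbon that carries O9 and is joined to C3, and C3 is joined to C7, which carries O5 and the trifluoromethyl group. In the alkyne `[CH:2]#[C:10]c1ccc(F)cc1`, C2 is the end carbon with its hydrogen, and C10 carries the fluorophenyl ring. So O5 has to bond to C2, and C1 has to bond to C10. Along the way C7-C3 rises to a double bond, and O5-C7 and C3-C1 each drop to a single bond. C2-C10 goes from a triple bond to a double bond. What comes out, `O=c1cc(C(F)(F)F)occ1-c1ccc(F)cc1`, carries a ring of six atoms with one oxygen in it.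

Anyone planning this step has two questions. How high is the barrier? And how far does that figure depend on the level of theory behind it? The saddle point and the minima on both sides were optimised at B3LYP-D3(BJ)/def2-SVP, and each other level is a single point on those geometries. The level is B3LYP-D3(BJ)/def2-SVP in the gas phase and the energies are given in electronic energy, unless something else is named; a barrier is counted from the separated molecules.

The optimisation itself starts us off with a barrier in electronic energy above the separated molecules at B3LYP-D3(BJ)/def2-SVP in the gas phase that comes to 16.0 kcal/mol. The first single point brings a barrier in electronic energy above the separated molecules at B3LYP/6-31G(d)//B3LYP-D3(BJ)/def2-SVP in the gas phase that comes to 21.7 kcal/mol. The second brings a barrier in electronic energy above the separated molecules at B3LYP-D3(BJ)/def2-TZVP//B3LYP-D3(BJ)/def2-SVP in the gas phase that comes to 19.9 kcal/mol. The third gives the same saddle point a barrier in electronic energy above the separated molecules at PBE0-D3(BJ)/def2-TZVP//B3LYP-D3(BJ)/def2-SVP in the gas phase that comes to 18.6 kcal/mol. The fourth brings a barrier in electronic energy above the separated molecules at ωB97X-D/6-311+G(d,p)//B3LYP-D3(BJ)/def2-SVP in the gas phase that comes to 24.1 kcal/mol. The fifth brings a barrier in electronic energy above the separated molecules at ωB97X-D/def2-TZVP//B3LYP-D3(BJ)/def2-SVP in the gas phase that comes to 25.4 kcal/mol.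

Now the whole step, from the two starting molecules to the ring. The calculation puts it at a reaction energy of -61.2 kcal/mol in electronic energy between the separate, relaxed molecules of the two sides at B3LYP-D3(BJ)/def2-SVP in the gas phase. Beside that stands a reaction energy of -55.0 kcal/mol in electronic energy between the separate, relaxed molecules of the two sides at B3LYP/6-31G(d)//B3LYP-D3(BJ)/def2-SVP in the gas phase. Next comes a reaction energy of -52.6 kcal/mol in electronic energy between the separate, relaxed molecules of the two sides at B3LYP-D3(BJ)/def2-TZVP//B3LYP-D3(BJ)/def2-SVP in the gas phase. The following entry is a reaction energy of -61.8 kcal/mol in electronic energy between the separate, relaxed molecules of the two sides at PBE0-D3(BJ)/def2-TZVP//B3LYP-D3(BJ)/def2-SVP in the gas phase. Then there is a reaction energy of -54.6 kcal/mol in electronic energy between the separate, relaxed molecules of the two sides at ωB97X-D/6-311+G(d,p)//B3LYP-D3(BJ)/def2-SVP in the gas phase. The series closes with a reaction energy of -54.7 kcal/mol in electronic energy between the separate, relaxed molecules of the two sides at ωB97X-D/def2-TZVP//B3LYP-D3(BJ)/def2-SVP in the gas phase.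

Back to the barrier: how far does each single point stand from the level of the optimisation? Taking the levels in the same order, in electronic energy in the gas phase, the change from B3LYP-D3(BJ)/def2-SVP to B3LYP/6-31G(d)//B3LYP-D3(BJ)/def2-SVP raises the barrier, counted from the separated molecules, by 5.7 kcal/mol. For the second single point, in electronic energy in the gas phase, the change from B3LYP-D3(BJ)/def2-SVP to B3LYP-D3(BJ)/def2-TZVP//B3LYP-D3(BJ)/def2-SVP raises the barrier, counted from the separated molecules, by 3.9 kcal/mol. For the third, in electronic energy in the gas phase, the change from B3LYP-D3(BJ)/def2-SVP to PBE0-D3(BJ)/def2-TZVP//B3LYP-D3(BJ)/def2-SVP raises the barrier, counted from the separated molecules, by 2.6 kcal/mol. For the fourth, in electronic energy in the gas phase, the change from B3LYP-D3(BJ)/def2-SVP to ωB97X-D/6-311+G(d,p)//B3LYP-D3(BJ)/def2-SVP raises the barrier, counted from the separated molecules, by 8.1 kcal/mol. And for the fifth, in electronic energy in the gas phase, the change from B3LYP-D3(BJ)/def2-SVP to ωB97X-D/def2-TZVP//B3LYP-D3(BJ)/def2-SVP raises the barrier, counted from the separated molecules, by 9.4 kcal/mol.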